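`Clc1ccc([C:5](=[O:4])[SiH3:2])cc1>>Clc1ccc([C:5][O:4][SiH3:2])cc1`

`O=[N+]([O-])c1cccc([C:5](=[O:4])[SiH3:2])c1>>O=[N+]([O-])c1cccc([C:5][O:4][SiH3:2])c1`

The two reactions drawn here belong to one class: read from left to right, each is a 1,2-shift of silicon from carbon to oxygen in an acylsilane.

The 4-chlorophenyl member and the 3-nitrophenyl member share one reacting unit. In each reactant, the carbonyl carbon C5 carries a double bond to O4, a single bond to the silicon atom Si2 and a single bond to a benzene ring; Si2 also bears three hydrogens. In both reactions the bond Si2-O4 forms and the bond Si2-C5 breaks, so silicon passes from carbon to the neighbouring oxygen, and C5-O4 drops to a single bond. The three hydrogens on Si2 stay in place. The one group that is changed is the aryl group on C5, which stands directly on a reacting atom. In the 4-chlorophenyl member this ring carries a chlorine atom para to the ring carbon bonded to C5; in the 3-nitrophenyl member it carries a nitro group meta to that ring carbon. Each product is a siloxycarbene: C5 is left with two bonds, one to the ring and one to O4, and O4 links C5 to Si2, with the ring and its substituent unchanged from the reactant.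

No lower barrier is named where the two lie within 1.0 kcal/mol; one set of geometries, from B3LYP-D3(BJ)/def2-SVP, serves both levels; a barrier means, for both members, the height above the reactant at its lowest located minimum; the numbers compared are electronic energies in the gas phase. The 4-chlorophenyl member comes to a barrier of 34.9 kcal/mol at B3LYP-D3(BJ)/def2-SVP, the 3-nitrophenyl member to one of 36.3 kcal/mol; between the two lies a gap of 1.4 kcal/mol, the 4-chlorophenyl member being the lower. At ωB97M-V/def2-TZVP the barrier is 28.2 kcal/mol for the 4-chlorophenyl member and 29.4 kcal/mol for the 3-nitrophenyl member; the gap is 1.2 kcal/mol, and the lower barrier is the 4-chlorophenyl member's. Set against B3LYP-D3(BJ)/def2-SVP, ωB97M-V/def2-TZVP moves the 4-chlorophenyl member's barrier by -6.7 kcal/mol and the 3-nitrophenyl member's by -6.9 kcal/mol: the gap (the 3-nitrophenyl member's barrier less the 4-chlorophenyl member's) goes from +1.4 kcal/mol to +1.2 kcal/mol and so moves by 0.2 kcal/mol. Among 98 counted pairs that 80 reactions of the class form, a barrier's move has a median size of 6.8 kcal/mol, a gap's move one of 0.5 kcal/mol, and eight of ten gaps move by no more than 1.0 kcal/mol; counted over the 60 pairs whose gap is called at B3LYP-D3(BJ)/def2-SVP: the same order at ωB97M-V/def2-TZVP in 54, the other order in none, too close to call in 6; this pair is one of those counted. With a further pair of the class in view, the estimate of the gap at ωB97M-V/def2-TZVP is the gap at B3LYP-D3(BJ)/def2-SVP, to within 1.0 kcal/mol in eight cases of ten; the barriers themselves move at least twice as far: 6.8 kcal/mol in the median against 0.5 kcal/mol; what is counted is what the change of level does to a pair's gap, not the error of either level. With 0.2 kcal/mol, the move of this pair's gap lies within the allowance of 1.0 kcal/mol; and the order stands: the lower barrier is the 4-chlorophenyl member's at B3LYP-D3(BJ)/def2-SVP and at ωB97M-V/def2-TZVP.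

How often such an estimate holds was counted on some computed cases of the class; for further cases it may hold less often.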